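The question is how high the barrier of this step is and what that number depends on.

Read off the structures in `C[C:5](C)(/[CH:4]=[CH:6]/[N+](=O)[O-])[S:8][C:7]#[N:3]>>C[C:5](C)=[CH:4][C@@H:6]([N+](=O)[O-])[N:3]=[C:7]=[S:8]`, C5 carries two methyl groups and S8, while C4 and C6 are joined by the alkene double bond and C6 carries the nitro group. S8 is bonded to C7, the cyano carbon, whose nitrogen is N3. As drawn, from left to right, this step is a [3,3]-sigmatropic rearrangement of an allylic cyanate or thiocyanate to an isocyanate or isothiocyanate. In this step N3-C6 forms and S8-C5 breaks. C4-C6 drops to a single bond, N3-C7 drops to a double bond, C5-C4 rises to a double bond and C7-S8 rises to a double bond. At the transition state the reacting atoms form a ring of six atoms.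

The forecaster reasoned that the S8-C5 bond should be weak at a tertiary carbon. It reasoned that the two methyl groups should support positive charge on the allyl fragment. The forecaster argued that the nitro group on C6 should resist that charge. The forecaster concluded that these effects should roughly cancel.

For the product, the forecaster thought that the isothiocyanate linkage should be more stable than the thiocyanate linkage. It reasoned that the trisubstituted alkene should help as well. It expected the lost conjugation between the nitro group and the alkene to count against the product. It expected the nitro and isothiocyanate groups on a single stereocentre to count against it too. The forecaster concluded that the net should be downhill.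

For the answer, unless something else is named, an energy here is an electronic energy at ωB97M-V/def2-TZVP on geometries from B3LYP-D3(BJ)/def2-SVP in the gas phase and a barrier is counted from the reactant at its lowest located minimum. The calculation arrives at a 28.0 kcal/mol barrier above the reactant at its lowest located minimum, in electronic energy at ωB97M-V/def2-TZVP//B3LYP-D3(BJ)/def2-SVP in the gas phase. Concerning the barrier, the blind forecast of 27.0 kcal/mol for the barrier in electronic energy above the reactant at its lowest located minimum at ωB97M-V/def2-TZVP//B3LYP-D3(BJ)/def2-SVP in the gas phase was 1.0 kcal/mol too low, which counts as a hit.

The path has a starting point of its own, and from it the climb comes to a 28.0 kcal/mol barrier above the minimum at the reactant end of the path, in electronic energy at ωB97M-V/def2-TZVP//B3LYP-D3(BJ)/def2-SVP in the gas phase.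

Next comes the level of theory. Keeping the structures of the saddle point and of the minima on both sides as B3LYP-D3(BJ)/def2-SVP gave them, the barrier in electronic energy above the reactant at its lowest located minimum in the gas phase is 18.1 kcal/mol at B3LYP-D3(BJ)/def2-SVP, 27.2 kcal/mol at M06-2X/def2-TZVP, 25.7 kcal/mol at ωB97X-D/def2-SVP and 28.0 kcal/mol at ωB97M-V/def2-TZVP. Measured against the level that supplied the geometries, in electronic energy in the gas phase, the change from B3LYP-D3(BJ)/def2-SVP to M06-2X/def2-TZVP//B3LYP-D3(BJ)/def2-SVP raises the barrier, counted from the reactant at its lowest located minimum, by 9.1 kcal/mol. In electronic energy in the gas phase, the change from B3LYP-D3(BJ)/def2-SVP to ωB97X-D/def2-SVP//B3LYP-D3(BJ)/def2-SVP raises the barrier, counted from the reactant at its lowest located minimum, by 7.6 kcal/mol.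

The step ends at the product `CC(C)=C[C@H](N=C=S)[N+](=O)[O-]`. The step has a reaction energy that comes to -4.8 kcal/mol between the minima at the two ends of the path, in electronic energy at ωB97M-V/def2-TZVP//B3LYP-D3(BJ)/def2-SVP in the gas phase. It also has a reaction energy that comes to -4.8 kcal/mol between the reactant and the product, each at its lowest located minimum, in electronic energy at ωB97M-V/def2-TZVP//B3LYP-D3(BJ)/def2-SVP in the gas phase. It further shows a reaction energy that comes to -12.9 kcal/mol between the minima at the two ends of the path, in electronic energy at B3LYP-D3(BJ)/def2-SVP in the gas phase. The blind forecast of -9.0 kcal/mol for the reaction energy in electronic energy between the reactant and the product, each at its lowest located minimum at ωB97M-V/def2-TZVP//B3LYP-D3(BJ)/def2-SVP in the gas phase was 4.2 kcal/mol too low.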